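I start from the drawing: `Cc1cn[c:1]([O:7]/[CH:2]=[N:8]/C)nc1>>Cc1cn[c:1]([N:8](C)[CH:2]=[O:7])nc1`. The ring is six-membered and holds two nitrogens. A methyl group stands on one ring carbon. C1 is the ring carbon between the two nitrogens, and on the left it carries O7. O7 is bonded to C2, a carbon with one hydrogen. C2 is double-bonded to N8, and N8 bears a methyl group. On the right, N8 sits on C1 and keeps its methyl group, while C2 has become a formyl carbon with O7 as its oxygen.

That settles the bond changes. C1-N8 forms. C1-O7 breaks. O7-C2 rises to a double bond. C2-N8 drops to a single bond.

The step drawn here, read from left to right, is a Chapman rearrangement.

What is still open? How high is the saddle point between the two ends? And what do I mean by "the barrier" once several kinds of energy are on the table? I fix the convention now: barriers are counted from the reactant at its lowest located minimum; unless something else is named they are given in electronic energy, in the gas phase, at ωB97M-V/def2-TZVP//B3LYP-D3(BJ)/def2-SVP. On that count, the calculation finds a 36.8 kcal/mol barrier in electronic energy above the reactant at its lowest located minimum at ωB97M-V/def2-TZVP//B3LYP-D3(BJ)/def2-SVP in the gas phase.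

Now I go through the kinds of energy in order. Computed, the step shows a 35.6 kcal/mol barrier in electronic energy with zero-point energy above the reactant at its lowest located minimum at ωB97M-V/def2-TZVP//B3LYP-D3(BJ)/def2-SVP in the gas phase.

The enthalpy of activation is the difference in enthalpy between the saddle point and the reactant, the heat taken up at constant pressure in reaching the saddle point. For this step I write down a 35.4 kcal/mol barrier in enthalpy above the reactant at its lowest located minimum at ωB97M-V/def2-TZVP//B3LYP-D3(BJ)/def2-SVP in the gas phase.

Free energy is next, and the harmonic treatment brings a 36.3 kcal/mol barrier in free energy (harmonic, 1 atm) above the reactant at its lowest located minimum at ωB97M-V/def2-TZVP//B3LYP-D3(BJ)/def2-SVP in the gas phase. What about the low modes? Treated after Grimme, they bring a 36.0 kcal/mol barrier in free energy (low modes after Grimme, 1 atm) above the reactant at its lowest located minimum at ωB97M-V/def2-TZVP//B3LYP-D3(BJ)/def2-SVP in the gas phase.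

And the standard state? For the harmonic treatment, the other standard state brings a 36.3 kcal/mol barrier in free energy (harmonic, 1 M) above the reactant at its lowest located minimum at ωB97M-V/def2-TZVP//B3LYP-D3(BJ)/def2-SVP in the gas phase. With the Grimme treatment of the low modes, I arrive at a 36.0 kcal/mol barrier in free energy (low modes after Grimme, 1 M) above the reactant at its lowest located minimum at ωB97M-V/def2-TZVP//B3LYP-D3(BJ)/def2-SVP in the gas phase.

I also want the size of that whole move away from the bare electronic energy. Going from electronic energy to free energy (low modes after Grimme, 1 M) at B3LYP-D3(BJ)/def2-SVP in the gas phase moves the barrier, counted from the reactant at its lowest located minimum, by 0.8 kcal/mol, which counts as about the same.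

From where do I count? One molecule stands on the left of the drawing. The minimum at the reactant end of the path is a starting point of its own. Counted from it, the step has a 36.8 kcal/mol barrier in electronic energy above the minimum at the reactant end of the path at ωB97M-V/def2-TZVP//B3LYP-D3(BJ)/def2-SVP in the gas phase.

Where does the step lead? The path comes with a -19.8 kcal/mol reaction energy in electronic energy between the minima at the two ends of the path at B3LYP-D3(BJ)/def2-SVP in the gas phase. The step has a -16.1 kcal/mol reaction energy in electronic energy between the minima at the two ends of the path at ωB97M-V/def2-TZVP//B3LYP-D3(BJ)/def2-SVP in the gas phase.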